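Student: When someone quotes the barrier of this step, which number do they mean, and from where is it counted?

Tutor: Start with the drawing: `C=C/[CH:5]=[N+:6](/C)[O-:9].C1C[CH:7]=[CH:1]1>>C=C[C@H:5]1[N:6](C)[O:9][C@H:7]2CC[C@@H:1]12`. C5 carries a vinyl group and one hydrogen, and it is double-bonded to N6. N6 carries a methyl group and O9, with a formal plus charge on N6 and a formal minus charge on O9. C1 and C7 are the doubly bonded carbons of a four-membered ring, and each carries one hydrogen. Two bonds form, C5-C1 and O9-C7, and a ring of five atoms closes.

The step drawn here, read from left to right, is a 1,3-dipolar cycloaddition of a nitrone to an alkene.

Before any calculation, one would expect the vinyl group on C5 to speed the addition slightly through its conjugation. The forecaster reasoned that the four-membered ring should ease the climb a little. It judged that the lack of strong withdrawing groups would make the electronic match unremarkable. The barrier was expected to sit slightly below that of a simple alkene. For the overall step, the forecaster reasoned that swapping two pi bonds for two sigma bonds would be strongly favourable. It expected the small ring to add to this, while the new fused rings and the lost vinyl conjugation would cost a little.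

Now the count itself. Every count needs a convention: here the level is ωB97M-V/def2-TZVP//B3LYP-D3(BJ)/def2-SVP in the gas phase, energies are told in electronic energy and a barrier is measured from the separated molecules, save where something else is named. The calculation finds a barrier that comes to 14.5 kcal/mol above the separated molecules, in electronic energy at ωB97M-V/def2-TZVP//B3LYP-D3(BJ)/def2-SVP in the gas phase. The blind forecast of 13.0 kcal/mol for the barrier in electronic energy above the separated molecules at ωB97M-V/def2-TZVP//B3LYP-D3(BJ)/def2-SVP in the gas phase turned out 1.5 kcal/mol too low, which counts as a hit.

A second starting point is the complex of the two partners, and there the calculation has a barrier that comes to 19.1 kcal/mol above the complex of the two partners, in electronic energy at ωB97M-V/def2-TZVP//B3LYP-D3(BJ)/def2-SVP in the gas phase. The distance between these two starting points can also be read at the level of the geometry. Counted from the complex of the two partners the barrier in electronic energy at B3LYP-D3(BJ)/def2-SVP in the gas phase is 6.3 kcal/mol higher than counted from the separated molecules. Keep basis-set superposition in mind: with a double-zeta basis, partners that sit close use each other's basis functions, so the complex and the saddle point both come out a few kcal/mol too low relative to the separated molecules.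

Now keep the structures fixed and vary the level alone. One set of structures, the saddle point and the minima on both sides as optimised at B3LYP-D3(BJ)/def2-SVP, gives a barrier in electronic energy above the separated molecules in the gas phase of 10.1 kcal/mol at B3LYP-D3(BJ)/def2-SVP, 10.0 kcal/mol at B3LYP-D3(BJ)/6-31G(d), 15.8 kcal/mol at M06-2X/def2-TZVP, 9.0 kcal/mol at PBE0-D3(BJ)/def2-SVP and 14.5 kcal/mol at ωB97M-V/def2-TZVP. Take the shifts one at a time. Set against B3LYP-D3(BJ)/def2-SVP, B3LYP-D3(BJ)/6-31G(d)//B3LYP-D3(BJ)/def2-SVP moves the barrier, counted from the separated molecules, by 0.1 kcal/mol: the two values count as about the same; both barriers are in electronic energy in the gas phase. A second comparison runs the same way: set against B3LYP-D3(BJ)/def2-SVP, M06-2X/def2-TZVP//B3LYP-D3(BJ)/def2-SVP raises the barrier, counted from the separated molecules, by 5.7 kcal/mol; both barriers are in electronic energy in the gas phase. The third completes the set: set against B3LYP-D3(BJ)/def2-SVP, PBE0-D3(BJ)/def2-SVP//B3LYP-D3(BJ)/def2-SVP lowers the barrier, counted from the separated molecules, by 1.1 kcal/mol; both barriers are in electronic energy in the gas phase.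

Last, look at where the step leads. The geometry's own level gives a reaction energy of -21.8 kcal/mol between the minima at the two ends of the path, in electronic energy at B3LYP-D3(BJ)/def2-SVP in the gas phase. The path shows a reaction energy of -29.3 kcal/mol between the minima at the two ends of the path, in electronic energy at ωB97M-V/def2-TZVP//B3LYP-D3(BJ)/def2-SVP in the gas phase. The calculation gives a reaction energy of -38.4 kcal/mol between the separate, relaxed molecules of the two sides, in electronic energy at ωB97M-V/def2-TZVP//B3LYP-D3(BJ)/def2-SVP in the gas phase. The blind forecast of -31.0 kcal/mol for the reaction energy in electronic energy between the separate, relaxed molecules of the two sides at ωB97M-V/def2-TZVP//B3LYP-D3(BJ)/def2-SVP in the gas phase turned out 7.4 kcal/mol too high.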